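`C[c:1]1[n:2][n:7](-c2ccccc2Cl)[c:9](=O)[o:4]1>>C[C:1]#[N+:2][N-:7]c1ccccc1Cl.O=[C:9]=[O:4]`

`C[Si](C)(C)C[n:7]1[n:2][c:1](C)[o:4][c:9]1=O>>C[Si](C)(C)C[N-:7][N+:2]#[C:1]C.O=[C:9]=[O:4]`

Taken from left to right as drawn, the one reaction is a loss of carbon dioxide from a 1,3,4-oxadiazol-2(3H)-one to a nitrile imine and so is the other.

In the 2-chlorophenyl member and the (trimethylsilyl)methyl member alike, the left-hand side is a single molecule built on the same five-membered ring, which runs C1, N2, N7, C9, O4 and back to C1, with a methyl group on C1 and a carbonyl oxygen outside the ring on C9. The right-hand side of each holds two molecules: carbon dioxide, made up of C9, O4 and that carbonyl oxygen, and an open chain that runs from the methyl group through C1 and N2 to N7. Two ring bonds are gone on the right-hand side: C1-O4 and N7-C9. The drawing has no bond between a new pair of labelled atoms. On the right-hand side, C1-N2 is drawn as a triple bond and C9-O4 as a double bond, with a formal positive charge on N2 and a formal negative charge on N7. One group is changed from one member to the other, the group on N7. The 2-chlorophenyl member carries a 2-chlorophenyl ring there, and the (trimethylsilyl)methyl member carries a (trimethylsilyl)methyl group, joined through its methylene carbon. On both sides of each reaction, that group sits directly on N7, an atom whose bond to C9 breaks.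

Both reaction energies are defined alike: the difference between the separate, relaxed molecules of the two sides, with the left-hand side subtracted; lower means further towards the negative; at 1.0 kcal/mol or less apart, two reaction energies are too close to call; neither the level nor the medium changes: each number is a reaction energy at B3LYP-D3(BJ)/def2-SVP in the gas phase; structures are not part of the comparison: reactants and products are those of B3LYP-D3(BJ)/def2-SVP, and so are the harmonic frequencies; each free energy is that of ideal gases at 1 atm and 298.15 K; one molecule ends as two in both reactions: translation and rotation are gained at the cost of vibration, a gain of entropy that the free energy counts and the electronic energy does not.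

In electronic energy, 40.8 kcal/mol is computed as the reaction energy of the 2-chlorophenyl member, 50.4 kcal/mol as that of the (trimethylsilyl)methyl member; the difference comes to 9.6 kcal/mol, and the lower value belongs to the 2-chlorophenyl member.

The 2-chlorophenyl member's reaction energy in free energy amounts to 24.4 kcal/mol, the (trimethylsilyl)methyl member's to 34.0 kcal/mol; the 2-chlorophenyl member's reaction energy is the lower of the two, by 9.6 kcal/mol.

The difference, the (trimethylsilyl)methyl member's reaction energy less the 2-chlorophenyl member's, is itself a reaction energy: that of a formal exchange, the (trimethylsilyl)methyl member's reaction run forwards and the 2-chlorophenyl member's run backwards.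

The shifts from electronic energy to free energy are -16.4 kcal/mol (the 2-chlorophenyl member) and -16.4 kcal/mol (the (trimethylsilyl)methyl member): the difference stays at +9.6 kcal/mol, the same to the tenth.

Within the class (86 counted pairs from 41 reactions), the median sizes are 16.4 kcal/mol for the shift of a reaction energy and 0.3 kcal/mol for the change of a difference; in eight pairs out of ten the change stays at 0.7 kcal/mol or less; of 49 pairs with a lower member in electronic energy, that member is still the lower in free energy in 44, the other one in none, and the call is too close in 5; that count includes this pair.

On a further pair from this class, the difference in electronic energy serves as the estimate in free energy, to within 0.7 kcal/mol eight times out of ten; the ranking is kept in 44 of 49 ranked pairs; single reaction energies are shifted at least twice as much, 16.4 kcal/mol against 0.3 kcal/mol in the median; the counts compare one setting with the other and give no verdict on the harmonic treatment.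

In this pair the difference is the same to the tenth at both settings, within the rule's 0.7 kcal/mol; and the 2-chlorophenyl member keeps the lower reaction energy from electronic energy to free energy.

How often such an estimate holds was counted on some computed cases of the class; for further cases it may hold less often.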